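Both paths start from the same two molecules, `C[C:6]#[N+:3][O-:4]` and `CO[C:1]1=[CH:7]CCCC1=O`, and both end in a new ring built from the same five atoms. What do the drawings fix for certain? In the first molecule, the chain C6, N3, O4 carries a methyl group on C6, a formal positive charge on N3 and a formal negative charge on O4. In the second, C1 and C7 are the two ends of the double bond in the six-membered ring. C1 carries the methoxy group and stands next to the ketone carbon, and C7 carries a hydrogen. On either route C1-C7 drops to a single bond and C6-N3 drops from a triple to a double bond, and at the transition state the reacting atoms form a ring of five atoms.

What the drawings leave open is which end goes to which. C6 can bond to C1 or to C7, and O4 then takes the other end. On path 1, C6-C1 forms and O4-C7 forms: `C[C:6]#[N+:3][O-:4].CO[C:1]1=[CH:7]CCCC1=O>>CO[C@@:1]12C(=O)CCC[C@@H:7]1[O:4][N:3]=[C:6]2C`. On path 2, C6-C7 forms and O4-C1 forms: `C[C:6]#[N+:3][O-:4].CO[C:1]1=[CH:7]CCCC1=O>>CO[C@@:1]12C(=O)CCC[C@@H:7]1[C:6](C)=[N:3][O:4]2`. The product of that second route, `CO[C@:1]12[O:4][N:3]=[C:6](C)[C@H:7]1CCCC2=O`, has C1 bonded to both the methoxy oxygen and O4, while in `CO[C@@:1]12C(=O)CCC[C@@H:7]1[O:4][N:3]=[C:6]2C` C1 is bonded to the methoxy oxygen and C6.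

A drawing gives no number for any of this, and any talk of bonds in progress needs a convention: bond orders are Wiberg bond orders in the IAO basis and charges are IAO charges, at B3LYP-D3(BJ)/def2-SVP. Three things have to be known. How far have the new bonds come at each transition state? How high is each barrier? And what separates the two transition states?

Begin with path 1. C6-C1 stands at 32% of its change in bond order at the transition state of path 1, and O4-C7 stands at 33% of its change in bond order. Now path 2, with the ends exchanged. C6-C7 stands at 30% of its change in bond order at the transition state of path 2, and O4-C1 stands at 12% of its change in bond order.

Bond progress alone is no energy, and the energies need their terms. The level is ωB97M-V/def2-TZVP//B3LYP-D3(BJ)/def2-SVP in the gas phase and the energies are given in electronic energy, unless something else is named; a barrier is counted from the separated molecules. Set side by side, from path 1 to path 2 the barrier in electronic energy above the separated molecules at ωB97M-V/def2-TZVP//B3LYP-D3(BJ)/def2-SVP in the gas phase goes down by 1.3 kcal/mol, from 12.5 kcal/mol to 11.2 kcal/mol. On that comparison, path 2 is favoured over path 1, of the paths computed.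

A gap by itself names no source, and the transition states have to be looked at again. Do the two new bonds keep pace on each path? At the transition state of path 1, O4-C7 and C6-C1 are about equally far along, whereas at the transition state of path 2, C6-C7 is further along than O4-C1. And where on the way from the reactants to the product do these structures stand? In the calculation, the transition state is early in both paths.

What do the atoms of the chain carry at these points? For the carbon, the charge on C6 at the transition state of path 1, 0.05 e, and that at the transition state of path 2, 0.04 e, are about the same. For the oxygen, the charge on O4 at the transition state of path 1, -0.34 e, is more positive than that at the transition state of path 2, -0.37 e. And the two ends of the former double bond? The computed structure has C1 with a charge of 0.11 e at the transition state of path 1 and C7 with a charge of -0.10 e. The other route shows C1 with a charge of 0.17 e at the transition state of path 2 and C7 with a charge of -0.17 e.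

How do the two products compare? The reaction energy in electronic energy between the separate, relaxed molecules of the two sides at ωB97M-V/def2-TZVP//B3LYP-D3(BJ)/def2-SVP in the gas phase on path 2, -49.6 kcal/mol, is lower than that on path 1, -42.2 kcal/mol. A second pair of barriers closes the account: the barrier in electronic energy above the separated molecules at B3LYP-D3(BJ)/def2-SVP in the gas phase on path 2, 4.6 kcal/mol, is lower than that on path 1, 8.4 kcal/mol.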